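I start from the drawing: `COc1ccc([C:7]2=[C:3](Cl)[CH2:8][O:2][C:6](=O)[CH2:1]2)cc1>>COc1ccc([C:7]([C:3](Cl)=[CH2:8])=[CH2:1])cc1.O=[C:6]=[O:2]`. C7 carries the para-methoxyphenyl ring. C3 carries the chlorine. C7 and C3 share the ring double bond. C1 is a methylene group linking C7 to the carbonyl carbon C6. C8 is a methylene group linking C3 to the ring oxygen O2. The ring is six-membered. Two bonds must break: C1-C6 and C8-O2. C7-C3 drops to a single bond. C1-C7 rises to a double bond. C3-C8 rises to a double bond. O2-C6 rises to a double bond.

The step drawn here, read from left to right, is a retro-hetero-Diels-Alder loss of carbon dioxide from a 3,6-dihydro-2-pyranone to a diene.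

The forecaster reasoned that the barrier would come from the cost of breaking two sigma bonds. It expected that cost to be only partly repaid in the cyclic transition state. The forecaster expected the aryl group on C7 to lower the barrier. Carbon dioxide should be a very stable fragment, but two carbon-carbon pi bonds and a carbon-oxygen pi bond would have to be paid for with two sigma bonds. The forecaster concluded that the reaction energy would be positive. The conjugated aryl diene should keep that cost from growing large.

I fix the terms now: what follows is electronic energy at ωB97M-V/def2-TZVP on geometries from B3LYP-D3(BJ)/def2-SVP in the gas phase wherever nothing else is named, with each barrier counted from the reactant at its lowest located minimum. The calculation gives a 44.0 kcal/mol barrier in electronic energy above the reactant at its lowest located minimum at ωB97M-V/def2-TZVP//B3LYP-D3(BJ)/def2-SVP in the gas phase. On the height of the climb, the blind forecast of 41.0 kcal/mol for the barrier in electronic energy above the reactant at its lowest located minimum at ωB97M-V/def2-TZVP//B3LYP-D3(BJ)/def2-SVP in the gas phase came out 3.0 kcal/mol too low.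

I go through the kinds of energy one at a time. With zero-point energy I reach a 41.7 kcal/mol barrier in electronic energy with zero-point energy above the reactant at its lowest located minimum at ωB97M-V/def2-TZVP//B3LYP-D3(BJ)/def2-SVP in the gas phase. Enthalpy brings a 41.6 kcal/mol barrier in enthalpy above the reactant at its lowest located minimum at ωB97M-V/def2-TZVP//B3LYP-D3(BJ)/def2-SVP in the gas phase.

The free energy of activation is the difference in free energy between the saddle point and the reactant, the quantity on which a rate constant depends. The harmonic treatment brings a 42.2 kcal/mol barrier in free energy (harmonic, 1 atm) above the reactant at its lowest located minimum at ωB97M-V/def2-TZVP//B3LYP-D3(BJ)/def2-SVP in the gas phase. The other standard state brings a 42.2 kcal/mol barrier in free energy (harmonic, 1 M) above the reactant at its lowest located minimum at ωB97M-V/def2-TZVP//B3LYP-D3(BJ)/def2-SVP in the gas phase. Low modes after Grimme bring a 42.0 kcal/mol barrier in free energy (low modes after Grimme, 1 atm) above the reactant at its lowest located minimum at ωB97M-V/def2-TZVP//B3LYP-D3(BJ)/def2-SVP in the gas phase. At the other standard state I land on a 42.0 kcal/mol barrier in free energy (low modes after Grimme, 1 M) above the reactant at its lowest located minimum at ωB97M-V/def2-TZVP//B3LYP-D3(BJ)/def2-SVP in the gas phase.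

Where does the count start? The minimum at the reactant end of the path is a starting point of its own, and from it I get a 44.0 kcal/mol barrier in electronic energy above the minimum at the reactant end of the path at ωB97M-V/def2-TZVP//B3LYP-D3(BJ)/def2-SVP in the gas phase.

Now I turn to where the step leads. The path ends on a -1.4 kcal/mol reaction energy in electronic energy between the minima at the two ends of the path at ωB97M-V/def2-TZVP//B3LYP-D3(BJ)/def2-SVP in the gas phase. I also note a -1.6 kcal/mol reaction energy in electronic energy between the minima at the two ends of the path at B3LYP-D3(BJ)/def2-SVP in the gas phase. The calculation gives a 1.8 kcal/mol reaction energy in electronic energy between the separate, relaxed molecules of the two sides at ωB97M-V/def2-TZVP//B3LYP-D3(BJ)/def2-SVP in the gas phase. The blind forecast of 7.0 kcal/mol for the reaction energy in electronic energy between the separate, relaxed molecules of the two sides at ωB97M-V/def2-TZVP//B3LYP-D3(BJ)/def2-SVP in the gas phase came out 5.2 kcal/mol too high.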